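On seeing `C[C:7](=[O:2])[C:9](c1ccncc1)=[C:5]=[O:6].FC(F)(F)[CH:3]=[O:10]>>C[C:7]1=[C:9](c2ccncc2)[C:5](=[O:6])[O:10][C@H:3](C(F)(F)F)[O:2]1`, the forecaster pictured one ring closing from two molecules. The step drawn here, read from left to right, is a [4+2] cycloaddition of an alpha-oxoketene with a carbonyl compound to a 1,3-dioxin-4-one. Partner A is `C[C:7](=[O:2])[C:9](=[C:5]=[O:6])c1ccncc1`, which bears O2, C5, O6, C7 and C9, and partner B is `[O:10]=[CH:3]C(F)(F)F`, which bears C3 and O10.

What must change in the drawn structures? Two bonds form, O2-C3 and C5-O10. The ring of the drawn product has six members. C7-C9 rises to a double bond, while O2-C7 drops to a single bond. C9-C5 drops to a single bond, and C3-O10 drops to a single bond too. The methyl group stands on C7, the pyridyl ring on C9 and the trifluoromethyl group on C3.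

What should the two new bonds look like at the transition state? The forecaster reasoned that the central ketene carbon C5 would take up a lone pair of O10 with little twisting. It expected C5-O10 to run ahead and to be short at the transition state. It expected O2-C3 to stay clearly longer. The forecaster thought that the trifluoromethyl group would pull density from O2 toward C3 and shorten that lagging bond somewhat. It reasoned that the same group would make O10 a weaker donor and keep C5-O10 from being extremely short.

How high should the barrier be, and where on the path should the transition state lie? The forecaster assumed that the activated carbonyl of partner B and the favourable ring closure would ease the climb from the complex of the two partners. It concluded that a strongly exergonic step should reach an early transition state with both forming bonds still long.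

Now the calculation, and with it the height of the climb. The level is ωB97M-V/def2-TZVP//B3LYP-D3(BJ)/def2-SVP in the gas phase and the energies are given in free energy (harmonic, 1 M), unless something else is named; a barrier is counted from the complex of the two partners. In the calculation, the barrier in free energy (harmonic, 1 M) above the complex of the two partners in the gas phase, always with the saddle point and the minima on both sides as optimised at B3LYP-D3(BJ)/def2-SVP, comes to 11.1 kcal/mol at B3LYP-D3(BJ)/def2-SVP, 14.2 kcal/mol at M06-2X/6-31G(d), 9.9 kcal/mol at PBE0-D3(BJ)/def2-TZVP, 13.9 kcal/mol at ωB97X-D/6-311+G(d,p) and 13.2 kcal/mol at ωB97M-V/def2-TZVP. The blind forecast of 17.0 kcal/mol for the barrier in free energy (harmonic, 1 M) above the complex of the two partners at ωB97M-V/def2-TZVP//B3LYP-D3(BJ)/def2-SVP in the gas phase lies 3.8 kcal/mol over the calculated value.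

What is the whole step worth? The same optimised structures give a -21.2 kcal/mol reaction energy in free energy (harmonic, 1 M) between the minima at the two ends of the path at ωB97M-V/def2-TZVP//B3LYP-D3(BJ)/def2-SVP in the gas phase.

What do the two new bonds look like on the calculated path? The ring of the product carries O2-C3 at 1.40 Å at the product end of the path. On the way to that ring, the optimised structure has O2-C3 at 2.05 Å at the transition state, and the forecast of 2.25 Å for O2-C3 is 0.20 Å longer than the calculated value. The ring also carries C5-O10 at 1.38 Å at the product end of the path. The same optimised structure has C5-O10 at 2.16 Å at the transition state, and the forecast of 1.85 Å for C5-O10 is 0.31 Å shorter than the calculated value.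

What does each partner pay on the way up? The calculation needs 12.9 kcal/mol of electronic energy to distort partner A into its transition-state shape at B3LYP-D3(BJ)/def2-SVP in the gas phase. Partner B takes 3.6 kcal/mol of electronic energy to distort partner B into its transition-state shape at B3LYP-D3(BJ)/def2-SVP in the gas phase. Against these costs stands an electronic interaction energy of -16.2 kcal/mol between the two distorted partners at the transition state at B3LYP-D3(BJ)/def2-SVP in the gas phase.

Which way do electrons flow between the partners? The frontier orbitals come first. Partner A offers the HOMO of partner A at -7.0 eV at B3LYP-D3(BJ)/def2-SVP and the LUMO of partner A at -2.0 eV at B3LYP-D3(BJ)/def2-SVP. Partner B offers the HOMO of partner B at -8.3 eV at B3LYP-D3(BJ)/def2-SVP and the LUMO of partner B at -2.2 eV at B3LYP-D3(BJ)/def2-SVP. The gap from the HOMO of partner B to the LUMO of partner A at B3LYP-D3(BJ)/def2-SVP, 6.3 eV, is larger than the gap from the HOMO of partner A to the LUMO of partner B at B3LYP-D3(BJ)/def2-SVP, 4.8 eV. The bond orders are of Wiberg's kind, in the IAO basis and the charges are IAO charges, at B3LYP-D3(BJ)/def2-SVP. On that scale, partner A has given up 0.07 e of charge at the transition state, and partner B has taken up 0.07 e of charge at the transition state.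

How far have the bonds come? The two new bonds carry an O2-C3 bond order of 0.24 at the transition state and a C5-O10 bond order of 0.16. Along the chain of partner A, the calculation has a C7-C9 bond order of 1.17, an O2-C7 bond order of 1.61 and a C9-C5 bond order of 1.43. The two carbonyl bonds at the other side of the ring stand with a C3-O10 bond order of 1.70 and a C5-O6 bond order of 2.10. Measured against the whole path, O2-C3 stands at 23% of its change in bond order, and C5-O10 stands at 16% of its change in bond order. The guess that C5-O10 would run ahead and O2-C3 stay clearly longer does not hold: at the transition state O2-C3 is the shorter bond and has come further. On average the two forming bonds stand at 19% of their change in bond order, with a synchronicity of 0.83 at the transition state. The blind forecast that the transition state would be early holds: the saddle point is early.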